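`C[C:2](C)=[N+:5]([C:7](=O)O)[NH-:4]`

C7-N5: that is the bond I fix on, the one the opening step breaks. Let me read the molecule around it. The starting molecule is `CC(C)=[N+]([NH-])C(=O)O`, with labels `C[C:2](C)=[N+:5]([C:7](=O)[OH:8])[NH-:4]`. C2 carries two methyl groups and a double bond to N5. N5 has three neighbours: C2, the carboxyl carbon C7 and the outer nitrogen N4. N5 is drawn with a positive formal charge. N4 has one hydrogen and a negative formal charge. C7 has a carbonyl oxygen and the hydroxyl oxygen O8. So plus and minus sit on neighbouring nitrogens, and the carboxyl group hangs on the positive one.

What changes here? I commit to this: in step 1 N4-C7 forms and C7-N5 breaks. The carboxyl group as a whole changes its nitrogen. N4 and N5 are bonded to each other in both drawings. C7 sits on N5 in the reactant and on N4 in the product. Nothing else in the drawing needs to be touched. The methyl groups, the carbonyl oxygen and O8 keep their partners in this step.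

Now the picture in the middle. How close is C7 to each nitrogen there? The optimised geometry has C7-N5 at 1.49 Å and N4-C7 at 1.73 Å at the saddle point of step 1. Distances are one measure. I want a second one beside them. A note on terms: bond orders are Wiberg bond orders in the IAO basis and charges are IAO charges, at B3LYP-D3(BJ)/def2-SVP on the data set's geometries. What does each of the two contacts hold? I find C7-N5 with a bond order of 0.74 at the saddle point of step 1 and N4-C7 with a bond order of 0.55. And the bond next door, drawn double on both sides? The calculation shows C2-N5 with a bond order of 1.66. Where does the charge sit in this picture? There is a charge of -0.47 e on N4, a charge of -0.01 e on N5 and a charge of 0.58 e on C7.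

The product of this step is `CC(C)=NNC(=O)O`, with labels `C[C:2](C)=[N:5][NH:4][C:7](=O)[OH:8]`. I read it atom by atom. C2 has its two methyl groups and its double bond to N5. N5 now has two neighbours, C2 and N4, and is drawn uncharged. N4 has N5, one hydrogen and C7, and is drawn uncharged too. The carboxyl group is whole, with O8 on C7. The backbone reads C2, N5, N4, C7. Both formal charges of the starting drawing are gone.

I am about to carry labels into the next step, and that needs a word.

Our convention, and no finding, settles which of several like atoms carries a label into the next step; apart from that an atom keeps its label through the whole chain.

Now the second step. What is there to work with? C7 and N5 are two bonds apart, with N4 between them. O8 sits on C7 as a hydroxyl oxygen. C2 is the carbon of the double bond to N5. I commit: in step 2 C7-N5 and C2-O8 form and C7-O8 breaks. In the second step's drawings C2-N5 drops to a single bond. The hydroxyl group changes its carbon, and the carbon it leaves takes a nitrogen in exchange. The reacting atoms C2, N5, C7 and O8 form a ring of four atoms at the saddle point.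

How far apart are the three pairs in that ring? The saddle point has C7-N5 at 1.64 Å and C2-O8 at 1.83 Å and C7-O8 at 1.67 Å at the saddle point of step 2. And as bond orders? I read C7-N5 with a bond order of 0.56, C2-O8 with a bond order of 0.46 and C7-O8 with a bond order of 0.56. The fourth side of the ring is C2-N5 with a bond order of 1.22. What charges do the four atoms carry? On the carbonyl carbon and the oxygen I see a charge of 0.56 e on C7 and a charge of -0.50 e on O8. On the two others there is a charge of 0.35 e on C2 and a charge of -0.32 e on N5.

The product of this step is `CC(C)(O)N1NC1=O`, with labels `C[C:2](C)([N:5]1[C:7](=O)[NH:4]1)[OH:8]`. C2 has four single bonds: two methyl groups, O8 and N5. O8 is a hydroxyl oxygen, and its carbon is C2. N5 is bonded to C2, C7 and N4. C7 has its carbonyl oxygen and both nitrogens. N4 has one hydrogen. Two nitrogens and the carbonyl carbon close a ring of three atoms.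

From the first structure to the last, by the labels: N4-C7 and C2-O8 are there at the end and were not at the start; C7-O8 was there at the start and is not at the end; C7-N5 breaks and forms again on the way.

That is the chemistry, read off the drawings. What do these pictures cost in energy?

What is given here are electronic energies, without zero-point or thermal corrections, at B3LYP-D3/TZVP in the gas phase, and a barrier counts from the molecule before its step, optimised on its own. The RGD1 data set reports no path followed from any of these saddle points at a DFT level: it tied each to its reaction by a trained classifier; the energies, at B3LYP-D3/TZVP, are the set's; the bond orders and charges, at B3LYP-D3(BJ)/def2-SVP on its geometries, are ours. The data set lists step 1 in the opposite direction: there the side told here as the reactant is listed as the product, and the barrier told here is counted from the data set's own energies of the saddle point and of that side.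

This chain is our joining of separate entries of the data set: one entry's product is the next entry's reactant, and its energies in the two entries agree within 0.05 kcal/mol. Whether a molecule would take this road is not something that the numbers say. Step by step, in kcal/mol from the starting molecule, a minus sign for below: barrier 20.3, saddle point 20.3, product -40.9; barrier 81.6, saddle point 40.7, product -0.1.

My next questions are about heights: what lies on either side of the middle molecule, where is the top, and where does the chain finish? The way on from the product of step 1, 81.6 kcal/mol to get over step 2's saddle point, is higher than the way back, 61.2 kcal/mol to get over step 1's. The highest point of this chain is the saddle point of step 2, 40.7 kcal/mol above the starting molecule. The end of this chain lies about level with the starting molecule: the two differ by 0.1 kcal/mol.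

The other group is about single steps: which one do the barriers single out, and how is one saddle point's height built? Judged by electronic energy, step 2 is the slowest step of this chain: its barrier, 81.6 kcal/mol, is the largest, and it is also the largest rise to any later saddle point. The saddle point of step 2 lies 40.7 kcal/mol above the starting molecule: the product of step 1 lies 40.9 kcal/mol below the starting molecule, and step 2's barrier of 81.6 kcal/mol comes on top of that.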